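`[N-:6]=[N+:9]=[O:8].COC(=O)[C:2](OC(C)=O)=[CH2:1]>>COC(=O)[C@:2]1(OC(C)=O)[O:8][N:9]=[N:6][CH2:1]1`

Look first at what sits on the alkene: C2 carries a methyl ester group and, through its oxygen, an acetoxy group, while C1, the other end of the double bond, is a plain methylene end with two hydrogens and no substituent. This alkene is a methyl acrylate with an acetoxy group on its alpha carbon. Its partner is nitrous oxide, a small molecule of three atoms drawn as the chain N6, N9, O8, with the positive formal charge on the central N9 and the negative formal charge on the terminal N6. Neither end of that chain carries a group. The two ends of nitrous oxide add across the alkene: O8-C2 forms at the carbon holding both groups, N6-C1 forms at the methylene end, C2-C1 drops to a single bond, and O8-N9 drops to a single bond. The product has one new ring of five atoms, made of two carbons, two nitrogens and one oxygen, and it carries no formal charges. C2 now bears O8 and C1 beside its two groups, and C1 bears N6 and its two hydrogens.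

This reaction's class has a card (a summary in numbers, counted over reactions of one class), which rests on 32 reactions of our own computing; each is, as drawn, a 1,3-dipolar cycloaddition of nitrous oxide to an alkene; without exception they pair nitrous oxide with N-allylmaleimide, or a monosubstituted or 1,1-disubstituted alkene; for each the path counted is the one that bonds the substituted carbon of the alkene to the oxygen end of the dipole. All energies here are electronic, at ωB97M-V/def2-TZVP//B3LYP-D3(BJ)/def2-SVP in the gas phase, and a barrier is measured from the separated molecules. The barriers on the card centre on a median of 27.8 kcal/mol and, for eight of ten, stay between 27.0 kcal/mol and 28.4 kcal/mol. On its own members, one left out at a time, the card's estimate errs by 0.6 kcal/mol on the mean and stays within two kcal/mol for 97% of them. Made without this reaction, the estimate is 27.8 kcal/mol. For this reaction the calculation gives a barrier of 30.0 kcal/mol. Held against the range that eight in ten of the card's barriers fill, this barrier lies over its upper end. The estimate missed by 2.2 kcal/mol, too low; that is larger than the card's mean error of 0.6 kcal/mol. At the saddle point, for O8-C2 eight of ten of the card's reactions have 2.11 Å to 2.23 Å, the card estimates 2.12 Å, and the calculation gives 2.18 Å; for N6-C1 eight of ten of the card's reactions have 1.91 Å to 2.01 Å, the card estimates 1.97 Å, and the calculation gives 1.89 Å.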